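In this case the forecaster saw the structures, the bonds that change, the level, the medium and what was asked; it saw no number of the calculation. No energy, no length and no charge was open to it. The step as drawn is `[H]/N=[C:3](/C#N)[O:8][CH:1]=O>>[H]/N=[CH:3]/C#N.O=[C:1]=[O:8]`. In the reactant, C3 carries the imine nitrogen, the cyano group and O8, and O8 links C3 to the formyl carbon C1, which bears H1 and a carbonyl oxygen. Across the step H1 passes from C1 to C3: C3-H1 forms, C1-H1 breaks, C3-O8 breaks, and O8-C1 rises to a double bond in the departing carbon dioxide. The reacting atoms C1, H1, C3 and O8 form a ring of four atoms at the transition state.

The forecaster reasoned that H1 would move with hydride-like character toward C3. It judged C3 to be electron-poor, with the imine nitrogen and the cyano group both on that carbon. That electrophilicity should ease the hydrogen transfer, and the forecaster thought the release of carbon dioxide should help as well. Against this it expected the four-centre arrangement to be geometrically awkward. The hydrogen would have to bridge two carbons kept close by the single oxygen. The new double bond at C1 and the breaking bond at C3 would also have to develop at the same time. The forecaster judged that these opposing factors should be weighed into one figure for the barrier.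

For the transition state, the forecaster pictured H1 roughly midway between the two carbons. It reasoned that a strongly accepting C3 should carry the transfer a little beyond the middle. It mistakenly took this to mean that the breaking C1-H1 bond would be slightly shorter than the forming C3-H1 bond; a transfer beyond the middle would make C1-H1 the longer bond. The forecaster concluded that the transition state would be central.

From here on, energies are given in electronic energy at M06-2X/def2-TZVP//B3LYP-D3(BJ)/def2-SVP in the gas phase, unless something else is named, and a barrier is counted from the minimum at the reactant end of the path. The calculation gives a barrier in electronic energy above the minimum at the reactant end of the path at M06-2X/def2-TZVP//B3LYP-D3(BJ)/def2-SVP in the gas phase that comes to 71.4 kcal/mol. The blind forecast of 45.0 kcal/mol for the barrier in electronic energy above the minimum at the reactant end of the path at M06-2X/def2-TZVP//B3LYP-D3(BJ)/def2-SVP in the gas phase was 26.4 kcal/mol too low. The step as a whole comes out with a reaction energy in electronic energy between the minima at the two ends of the path at M06-2X/def2-TZVP//B3LYP-D3(BJ)/def2-SVP in the gas phase that comes to -20.2 kcal/mol.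

The geometry of the saddle point comes next. It is a true saddle, with a single imaginary frequency of 1110i cm-1. In that mode, C3-H1 makes up 61% of the stretching of the three forming and breaking bonds in the imaginary mode, and C1-H1 makes up 36% of the stretching of the three forming and breaking bonds in the imaginary mode. The remainder belongs to the heavy atoms: C3-O8 makes up 3% of the stretching of the three forming and breaking bonds in the imaginary mode.

The optimised structures have C3-H1 measuring 1.10 Å at the product end of the path and C3-H1 measuring 1.55 Å at the transition state. The forecast of 1.45 Å for C3-H1 was 0.10 Å too short, which counts as a hit. On the side of the departing hydrogen, the computed path has C1-H1 measuring 1.11 Å at the reactant end of the path and C1-H1 measuring 1.29 Å at the transition state. For this second distance, the forecast of 1.38 Å for C1-H1 was 0.09 Å too long, which counts as a hit. Side by side, C1-H1 at the transition state, 1.29 Å, is shorter than C3-H1, 1.55 Å. The carbon-oxygen bond that breaks shows C3-O8 measuring 1.37 Å at the reactant end of the path and C3-O8 measuring 1.97 Å at the transition state.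

Lengths alone leave open how far each bond has come, and for that the bond orders serve. Here the charges are IAO charges and the bond orders are of Wiberg's kind, in the IAO basis, at B3LYP-D3(BJ)/def2-SVP. The two bonds to H1 show a bond order of 0.28 for C3-H1 at the transition state and a bond order of 0.53 for C1-H1. The two bonds to O8 show a bond order of 0.29 for C3-O8 and a bond order of 1.42 for O8-C1. Set against each other, the bond order of C1-H1 at the transition state, 0.53, is larger than that of C3-O8, 0.29. On the oxygen the calculation has a charge of -0.31 e on O8 at the reactant end of the path beside a charge of -0.44 e on O8 at the transition state. On the formyl carbon it has a charge of 0.40 e on C1 at the reactant end of the path beside a charge of 0.51 e on C1 at the transition state.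

For the two bonds to H1, C3-H1 has covered 31% of the way to its product bond order, and C1-H1 has covered 41% of the way to its product bond order. The transfer of H1 is thus short of the middle, not a little beyond it as the forecaster guessed. For the third bond, C3-O8 has covered 71% of the way to its product bond order. Two comparisons complete this: at the transition state, C3-O8 is further along than C3-H1, and at the transition state, C1-H1 is less advanced than C3-O8. The step has a synchronicity of 0.75 at the transition state, and along the path the bonds change in one stage. Across the set, the three forming and breaking bonds have made 48% of their change in bond order on average at the transition state. On the position along the path, the blind forecast that the transition state would be central holds: the saddle point is central.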